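I start with the bonds in `Fc1cccc([C:7]2=[C:9](Cl)[C@@H:2]3CC[C@H:1]2[C:8]3=[O:3])c1>>[O+:3]#[C-:8].Fc1cccc([C:7]2=[CH:1]CC[CH:2]=[C:9]2Cl)c1`. C2-C8 and C1-C8 have to break, and no bond forms between atoms that were apart. C8 is the bridge between C1 and C2, and it carries O3. C8 and O3 leave as carbon monoxide, `[C-]#[O+]`. What remains is the six-membered ring of `Fc1cccc([C:7]2=[CH:1]CC[CH:2]=[C:9]2Cl)c1`, with the fluorophenyl group on C7 and chlorine on C9. C7-C1 rises to a double bond. C2-C9 rises to a double bond. C9-C7 drops to a single bond. C8-O3 rises to a triple bond.

The step drawn here, read from left to right, is a cheletropic loss of carbon monoxide from a cyclic ketone to a diene.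

The saddle point of this step and the minima on both sides were optimised at B3LYP-D3(BJ)/def2-SVP, and I keep those structures. Every other level is a single point on them. Two questions are open. How high is the barrier at each level? How far apart do the levels put it?

The setting, unless another is named: electronic energy, B3LYP-D3(BJ)/def2-SVP, the gas phase, with a barrier measured from the reactant at its lowest located minimum.

I take the other levels by name, one functional after another, and one basis set after another within a functional. What does each change of level do to the barrier? I begin with the first name. From B3LYP-D3(BJ)/def2-SVP to B3LYP/6-31G(d)//B3LYP-D3(BJ)/def2-SVP the barrier, counted from the reactant at its lowest located minimum, moves by 0.8 kcal/mol: the two values count as about the same; both barriers are in electronic energy in the gas phase. Its partner with the other basis set comes next. From B3LYP-D3(BJ)/def2-SVP to B3LYP/def2-SVP//B3LYP-D3(BJ)/def2-SVP the barrier, counted from the reactant at its lowest located minimum, moves by 0.9 kcal/mol: the two values count as about the same; both barriers are in electronic energy in the gas phase. Now a new functional. From B3LYP-D3(BJ)/def2-SVP to M06-2X/def2-TZVP//B3LYP-D3(BJ)/def2-SVP the barrier, counted from the reactant at its lowest located minimum, moves by 0.2 kcal/mol: the two values count as about the same; both barriers are in electronic energy in the gas phase. The final functional comes with two basis sets. From B3LYP-D3(BJ)/def2-SVP to ωB97X-D/6-311+G(d,p)//B3LYP-D3(BJ)/def2-SVP the barrier, counted from the reactant at its lowest located minimum, rises by 4.2 kcal/mol; both barriers are in electronic energy in the gas phase. Then its second basis set. From B3LYP-D3(BJ)/def2-SVP to ωB97X-D/def2-SVP//B3LYP-D3(BJ)/def2-SVP the barrier, counted from the reactant at its lowest located minimum, rises by 7.2 kcal/mol; both barriers are in electronic energy in the gas phase.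

Now the barriers themselves, in the same order, with the geometry's own level at the head. Level after level on the same structures (the saddle point and the minima on both sides, from B3LYP-D3(BJ)/def2-SVP), the barrier in electronic energy above the reactant at its lowest located minimum in the gas phase reads 36.5 kcal/mol at B3LYP-D3(BJ)/def2-SVP, 35.7 kcal/mol at B3LYP/6-31G(d), 37.4 kcal/mol at B3LYP/def2-SVP, 36.3 kcal/mol at M06-2X/def2-TZVP, 40.7 kcal/mol at ωB97X-D/6-311+G(d,p) and 43.7 kcal/mol at ωB97X-D/def2-SVP.

One more number remains for this step, the energy from end to end. The ketone `O=C1[C@H]2CC[C@@H]1C(c1cccc(F)c1)=C2Cl` stands on one side, and carbon monoxide and the diene stand on the other. The calculation gives a reaction energy of 13.7 kcal/mol at B3LYP-D3(BJ)/def2-SVP in the gas phase, in electronic energy, between the separate, relaxed molecules of the two sides. Next in the same order stands a reaction energy of 9.2 kcal/mol at B3LYP/6-31G(d)//B3LYP-D3(BJ)/def2-SVP in the gas phase, in electronic energy, between the separate, relaxed molecules of the two sides. Then comes a reaction energy of 9.5 kcal/mol at B3LYP/def2-SVP//B3LYP-D3(BJ)/def2-SVP in the gas phase, in electronic energy, between the separate, relaxed molecules of the two sides. The new functional brings a reaction energy of 7.1 kcal/mol at M06-2X/def2-TZVP//B3LYP-D3(BJ)/def2-SVP in the gas phase, in electronic energy, between the separate, relaxed molecules of the two sides. After it I have a reaction energy of 12.2 kcal/mol at ωB97X-D/6-311+G(d,p)//B3LYP-D3(BJ)/def2-SVP in the gas phase, in electronic energy, between the separate, relaxed molecules of the two sides. The final name carries a reaction energy of 16.8 kcal/mol at ωB97X-D/def2-SVP//B3LYP-D3(BJ)/def2-SVP in the gas phase, in electronic energy, between the separate, relaxed molecules of the two sides.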